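Question: what happens, bond by bond, in the step `CC[C:7]#[N+:3][CH2-:4].C[C:9](C(F)F)=[O:2]>>CC[C:7]1=[N:3][CH2:4][O:2][C@@:9]1(C)C(F)F`, and how high is its barrier?

An ethyl group sits on C7, and C4 is a methylene end on N3, with the formal plus charge on N3 and the formal minus charge on C4. C9 carries a methyl group and a difluoromethyl group, and its carbonyl oxygen is O2. Partner A is `[CH2-:4][N+:3]#[C:7]CC`, which bears N3, C4 and C7, and partner B is `C[C:9](=[O:2])C(F)F`, which bears O2 and C9. Two bonds form, C7-C9 and C4-O2, while N3-C7 drops from a triple to a double bond and C9-O2 drops to a single bond. The product `CCC1=NCO[C@@]1(C)C(F)F` holds a five-membered ring. As drawn, from left to right, this step is a 1,3-dipolar cycloaddition of a nitrile ylide to a carbonyl group.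

For what comes next, by bond order is meant the Wiberg bond order in the IAO basis, by charge the IAO charge, at B3LYP-D3(BJ)/def2-SVP. How far has each new bond come at the transition state, which partner gives electrons, and what does it cost to bend each partner into shape?

Take the geometry first. The saddle point shows lengths of 2.14 Å for C7-C9 and 2.49 Å for C4-O2 at the transition state, and the new bonds end with C7-C9 measuring 1.54 Å at the product end of the path and C4-O2 measuring 1.43 Å. Which of the two new bonds has come further? C7-C9 is further along than C4-O2 at the transition state, because the bond order of C7-C9 at the transition state, 0.34, is larger than that of C4-O2, 0.15. C7-C9 stands at 28% of its change in bond order at the transition state, and C4-O2 stands at 13% of its change in bond order. Where between the two ends does the saddle point lie? The transition state is early, and the two forming bonds have made 20% of their change in bond order on average at the transition state. Among the bonds already present, the saddle point has a C9-O2 bond order of 1.59 and a C4-N3 bond order of 1.59.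

Now the electrons: which partner gives them? Two orbital gaps can be set side by side. The gap from the HOMO of partner B to the LUMO of partner A at B3LYP-D3(BJ)/def2-SVP, 7.4 eV, is larger than the gap from the HOMO of partner A to the LUMO of partner B at B3LYP-D3(BJ)/def2-SVP, 3.9 eV. In the charges, partner A has given up 0.31 e of charge at the transition state, and partner B has taken up 0.31 e of charge at the transition state.

Energies come next, and unless something else is named, an energy here is an electronic energy at ωB97M-V/def2-TZVP on geometries from B3LYP-D3(BJ)/def2-SVP in the gas phase, and a barrier is counted from the separated molecules. What does bending each partner cost? The electronic distortion energy of partner B at B3LYP-D3(BJ)/def2-SVP in the gas phase, 9.1 kcal/mol, is larger than that of partner A, 7.9 kcal/mol. Once bent, the two partners meet with an electronic interaction energy of -23.5 kcal/mol between the two distorted partners at the transition state at B3LYP-D3(BJ)/def2-SVP in the gas phase.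

How high is the barrier, then? The calculation gives a 1.4 kcal/mol barrier in electronic energy above the complex of the two partners at ωB97M-V/def2-TZVP//B3LYP-D3(BJ)/def2-SVP in the gas phase. Beside it stands a -4.1 kcal/mol barrier in electronic energy above the separated molecules at ωB97M-V/def2-TZVP//B3LYP-D3(BJ)/def2-SVP in the gas phase. The separated molecules first bind to a complex that lies 5.5 kcal/mol below them; the saddle point lies above that complex and below the separated molecules: hence the minus sign. Where does the step end? The drawn product is reached with a reaction energy in electronic energy between the separate, relaxed molecules of the two sides at ωB97M-V/def2-TZVP//B3LYP-D3(BJ)/def2-SVP in the gas phase that comes to -64.6 kcal/mol.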